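How high is the climb in this step, and where between its two ends does the saddle point sit? Note to self: start from the drawing, `CO[C:5]1=[C:7](c2ccoc2)[C@@H:4]2CC[C@H:9]1[C:1]2=[O:8]>>CO[C:5]1=[CH:9]CC[CH:4]=[C:7]1c1ccoc1.[C-:1]#[O+:8]`.

The step drawn here, read from left to right, is a cheletropic loss of carbon monoxide from a cyclic ketone to a diene.

The reactant is a bicycle: a six-membered carbocycle spanned by a one-carbon carbonyl bridge. C1 is that carbonyl carbon, with O8 on it, and it is bonded to the bridgeheads C4 and C9. Between the bridgeheads run two further links: a pair of methylene carbons, and the drawn double bond C7-C5. The methoxy group stands on C5 and the furan ring on C7. C4 is bonded to C7, and C9 is bonded to C5, so the two bridgeheads have different neighbours.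

What has to happen? C4-C1 and C9-C1 both break, and C1 leaves with O8 as carbon monoxide, with C1-O8 rising from a double to a triple bond. In the six-membered ring, C7-C5 drops to a single bond, while C4-C7 and C5-C9 each gain double-bond character. Both substituents end up on the central bond of the diene.

Open points: do the two breaking bonds stretch equally, given the different neighbours, and how far has the ring reorganised at the saddle point?

To start with, the bridge bonds stand at C4-C1 at 1.54 Å at the reactant end of the path and C9-C1 at 1.55 Å. The computed pair then stands at 1.99 Å for C4-C1 and 2.21 Å for C9-C1 at the transition state. For the electronic picture, bond orders are Wiberg bond orders in the IAO basis and charges are IAO charges, at B3LYP-D3(BJ)/def2-SVP. The bond order of C9-C1 at the transition state, 0.33, is smaller than that of C4-C1, 0.46. The ring has meanwhile reached C4-C7 with a bond order of 1.31 at the transition state, C5-C9 with a bond order of 1.38 and C7-C5 with a bond order of 1.26. The departing carbonyl unit has C1-O8 with a bond order of 2.20.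

Where does that place the saddle point? The two breaking bonds have made 57% of their change in bond order on average, and this is a central transition state. As for the shape of the path, the path has a single stage.

Now the energies. Unless something else is named, barriers are counted from the minimum at the reactant end of the path and given in enthalpy, in the gas phase, at ωB97X-D/def2-TZVP//B3LYP-D3(BJ)/def2-SVP. The calculation gives a barrier of 38.2 kcal/mol above the minimum at the reactant end of the path, in enthalpy at ωB97X-D/def2-TZVP//B3LYP-D3(BJ)/def2-SVP in the gas phase.

How much does that number depend on the functional and basis set? Across the levels tried, the barrier in enthalpy above the minimum at the reactant end of the path in the gas phase, always with the saddle point and the minima on both sides as optimised at B3LYP-D3(BJ)/def2-SVP, comes to 32.6 kcal/mol at B3LYP-D3(BJ)/def2-SVP, 29.5 kcal/mol at B3LYP-D3(BJ)/def2-TZVP, 33.0 kcal/mol at M06-2X/6-311+G(d,p), 36.8 kcal/mol at PBE0-D3(BJ)/def2-TZVP and 38.2 kcal/mol at ωB97X-D/def2-TZVP.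

Where does the step end? Closing the step, the computed profile has a reaction energy that comes to 6.3 kcal/mol between the minima at the two ends of the path, in enthalpy at ωB97X-D/def2-TZVP//B3LYP-D3(BJ)/def2-SVP in the gas phase.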